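Start with the drawing: `Clc1ccc(C(c2ccc(Cl)cc2)[S@H+:2][SiH2-:6])cc1>>Clc1ccc(C(c2ccc(Cl)cc2)[S:2][SiH3:6])cc1`. On the left, S2 carries three groups: the hydrogen H2, the silicon Si6, and a carbon that bears one hydrogen and two benzene rings, each ring with a chlorine opposite its point of attachment. S2 has a formal positive charge and Si6 a formal negative one, and Si6 holds two hydrogens of its own. On the right both formal charges are gone, the former H2 is bonded to Si6, and Si6 holds three hydrogens.

As drawn, from left to right, this step is a shift of a hydrogen from sulfur to silicon in the Lewis adduct of a silylene with a single thiol molecule, the second half of the insertion into the S-H bond, computed in the gas phase.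

Two drawn bonds change: Si6-H2 forms and S2-H2 breaks. The two rings and the carbon that bears them keep their bonds as drawn.

What has to be known before anyone speaks of a barrier? How high does the saddle point between these two structures stand? From which zero is that height counted? Does the height stay put when the method changes on the same geometries? A figure quoted bare leaves the last two open.

The terms come before the figure: here the level is ωB97M-V/def2-TZVP//B3LYP-D3(BJ)/def2-SVP in the gas phase, energies are told in electronic energy and a barrier is measured from the reactant at its lowest located minimum, save where something else is named. On those terms the calculation finds a 17.9 kcal/mol barrier at ωB97M-V/def2-TZVP//B3LYP-D3(BJ)/def2-SVP in the gas phase, in electronic energy, above the reactant at its lowest located minimum.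

Now the zero. Is there a second place to count from? There is: the minimum at the reactant end of the path is a starting point of its own. That zero yields a 17.9 kcal/mol barrier at ωB97M-V/def2-TZVP//B3LYP-D3(BJ)/def2-SVP in the gas phase, in electronic energy, above the minimum at the reactant end of the path.

Then the method. Do other levels, applied to the same structures, move the height? One set of structures, the saddle point and the minima on both sides as optimised at B3LYP-D3(BJ)/def2-SVP, gives a barrier in electronic energy above the reactant at its lowest located minimum in the gas phase of 14.8 kcal/mol at B3LYP-D3(BJ)/def2-SVP, 16.5 kcal/mol at B3LYP/6-31G(d), 18.0 kcal/mol at M06-2X/6-31G(d), 17.4 kcal/mol at ωB97X-D/def2-TZVP and 17.9 kcal/mol at ωB97M-V/def2-TZVP. Each entry in that row can be set against the geometry's own level, and a sceptic wants each difference named. In electronic energy in the gas phase, the change from B3LYP-D3(BJ)/def2-SVP to B3LYP/6-31G(d)//B3LYP-D3(BJ)/def2-SVP raises the barrier, counted from the reactant at its lowest located minimum, by 1.7 kcal/mol. Next, in electronic energy in the gas phase, the change from B3LYP-D3(BJ)/def2-SVP to M06-2X/6-31G(d)//B3LYP-D3(BJ)/def2-SVP raises the barrier, counted from the reactant at its lowest located minimum, by 3.2 kcal/mol. Last, in electronic energy in the gas phase, the change from B3LYP-D3(BJ)/def2-SVP to ωB97X-D/def2-TZVP//B3LYP-D3(BJ)/def2-SVP raises the barrier, counted from the reactant at its lowest located minimum, by 2.6 kcal/mol.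

Where does the step lead? The drawn product, `[SiH3:6][S:2]C(c1ccc(Cl)cc1)c1ccc(Cl)cc1`, carries a formal charge on neither S2 nor Si6. What remains to be known is the energy between the two ends.

The step shows a -45.2 kcal/mol reaction energy at B3LYP-D3(BJ)/def2-SVP in the gas phase, in electronic energy, between the minima at the two ends of the path. It also shows a -46.6 kcal/mol reaction energy at ωB97M-V/def2-TZVP//B3LYP-D3(BJ)/def2-SVP in the gas phase, in electronic energy, between the minima at the two ends of the path.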